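`CC(=O)[N-:9][N+:6](C)=[CH2:2].CS(=O)(=O)/[CH:5]=[CH:7]/C>>CC(=O)[N:9]1[N:6](C)[CH2:2][C@@H:5](S(C)(=O)=O)[C@@H:7]1C`

`CC(=O)[N-:9][N+:6](C)=[CH2:2].C/[CH:7]=[CH:5]/C=O>>CC(=O)[N:9]1[N:6](C)[CH2:2][C@H:5](C=O)[C@H:7]1C`

The two reactions drawn here belong to one class: read from left to right, each is a 1,3-dipolar cycloaddition of an azomethine imine to an alkene.

The methylsulfonyl member and the formyl member start from the same azomethine imine. In it, N9 bears an acetyl group and the negative charge, while N6 bears a methyl group and the positive charge and is joined by a double bond to the methylene carbon C2. The alkene partner also keeps one frame in both members: a trans double bond C5-C7, with a methyl group on C7. In both reactions two bonds form, C2-C5 and N9-C7. C2-N6 drops to a single bond, C5-C7 drops to a single bond, and no bond is drawn as breaking. The one group that is changed stands on C5. The methylsulfonyl member carries a methylsulfonyl group there, attached through sulfur, and the formyl member carries a formyl group, attached through its carbonyl carbon. C5 is itself a reacting atom, the one that receives the new bond to C2. Each product contains a saturated five-membered ring with two neighbouring nitrogen atoms. The ring runs through N9, N6, C2, C5 and C7. In it, N9 retains the acetyl group, N6 and C7 each retain a methyl group, and C5 retains the group that distinguishes the members.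

One set of geometries, from B3LYP-D3(BJ)/def2-SVP, serves both levels; both members' barriers are counted from the separated molecules; the numbers compared are electronic energies in the gas phase; gaps of 1.0 kcal/mol or less are left uncalled.

For the methylsulfonyl member the barrier at M06-2X/def2-TZVP is 4.1 kcal/mol, for the formyl member it is 6.8 kcal/mol; the methylsulfonyl member's is the lower by 2.7 kcal/mol.

The methylsulfonyl member's barrier stands at 3.8 kcal/mol and the formyl member's at 6.6 kcal/mol at ωB97M-V/def2-TZVP: the methylsulfonyl member has the lower barrier, by 2.8 kcal/mol.

From M06-2X/def2-TZVP to ωB97M-V/def2-TZVP the methylsulfonyl member's barrier moves by -0.3 kcal/mol and the formyl member's by -0.2 kcal/mol; the gap between the two, counted as the formyl member's barrier less the methylsulfonyl member's, changes from +2.7 kcal/mol to +2.8 kcal/mol, by 0.1 kcal/mol.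

With 262 pairs of 305 reactions of this class counted, a single barrier moves by a median of 0.7 kcal/mol, the gap of a pair by a median of 0.2 kcal/mol, signs left aside; eight of ten gaps stay within 0.4 kcal/mol; of the 208 pairs whose gap is called at M06-2X/def2-TZVP, the order at ωB97M-V/def2-TZVP is the same in 200, the reverse in none and too close to call in 8; this pair is among those counted.

If a further pair of this class is in question, the estimate of the gap at ωB97M-V/def2-TZVP is the gap at M06-2X/def2-TZVP, to within 0.4 kcal/mol in eight cases of ten; a single barrier is another matter: its median move, 0.7 kcal/mol, is at least twice the gap's, 0.2 kcal/mol; these numbers leave aside how near either level comes to the truth.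

For this pair the gap's move is 0.1 kcal/mol: within the 0.4 kcal/mol that covers eight cases of ten; the methylsulfonyl member has the lower barrier at M06-2X/def2-TZVP and at ωB97M-V/def2-TZVP alike: the order holds.

How often such an estimate holds was counted on some computed cases of the class; for further cases it may hold less often.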